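On seeing the two structures, the forecaster thought of a ring closure in which both ends of one molecule would add across the double bond of the other. Partner A is `[O-:5][N+:7]#[C:1]c1ccccc1F`, which bears C1, O5 and N7, and partner B is `[CH2:8]=[C:9](Cl)C=O`, which bears C8 and C9. As drawn, C1-C9 forms and O5-C8 forms, and the product is a ring of five atoms that contains C1, N7, O5, C8 and C9. C9 carries the chlorine atom and the formyl group, C8 is a methylene end, and C1 carries the fluorophenyl ring.

Which contact would be the tighter one? The forecaster reasoned that the filled orbital of partner A should work on the empty orbital of partner B. It reasoned that the empty orbital would have its biggest lobe on C8 and that the filled one would have its biggest lobe on O5. The forecaster also judged the methylene end to be the open end, whereas the substituents on C9 and on C1 were expected to keep those two atoms apart. The forecaster therefore expected C1-C9 to be the longer of the two contacts at the saddle point.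

How high would the barrier be? The forecaster expected a moderate intrinsic barrier for a ring closure that should release energy. It reasoned that bringing two molecules together would cost entropy and that this would push the free-energy barrier up. It thought that the substituents at C9 would add something, and that the partly sacrificed conjugation of the alkene with the formyl group would add something too.

Where on the way would the saddle point lie? The forecaster pictured new bonds that would still be long beside bond orders that would have shifted only in part, and it guessed a central position.

Now the geometry of the optimised saddle point, whose reacting atoms form a ring of five atoms, with the formyl group s-trans to the reacting C8-C9 double bond. It has a single imaginary frequency of 429i cm-1, and along the path the bonds change in one stage. The carbon-carbon contact comes out with C1-C9 at 2.26 Å at the transition state. On this distance, the forecast of 2.40 Å for C1-C9 was 0.14 Å too long, which counts as a hit. For scale, the closed ring has C1-C9 at 1.52 Å at the product end of the path.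

The carbon-oxygen contact is the next question. Here the saddle point shows O5-C8 at 2.04 Å at the transition state. The forecast of 2.20 Å for O5-C8 was 0.16 Å too long. In the finished ring the calculation finds O5-C8 at 1.43 Å at the product end of the path.

How far have the bonds come at that point? A convention is needed before the answer: charges are IAO charges and bond orders are Wiberg bond orders in the IAO basis, at B3LYP-D3(BJ)/def2-SVP. By this measure C1-C9 has covered 26% of the way to its product bond order at the transition state, and O5-C8 has covered 38% of the way to its product bond order. Over both contacts, the two forming bonds have made 32% of their change in bond order on average. As to the place of the saddle point, the blind forecast that the transition state would be central does not hold: the saddle point is early.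

What do the orbitals and the charge flow look like? Between the frontier orbitals, the gap from the HOMO of partner B to the LUMO of partner A at B3LYP-D3(BJ)/def2-SVP, 5.9 eV, is larger than the gap from the HOMO of partner A to the LUMO of partner B at B3LYP-D3(BJ)/def2-SVP, 4.4 eV. At the saddle point partner A has given up 0.07 e of charge at the transition state.

What does it cost to get there? For the energies a convention applies as well: the level is ωB97M-V/def2-TZVP//B3LYP-D3(BJ)/def2-SVP in the gas phase and the energies are given in free energy (low modes after Grimme, 1 atm), unless something else is named; a barrier is counted from the separated molecules. Split into parts, the 22.2 kcal/mol of electronic energy to distort partner A, the 6.7 kcal/mol of electronic energy to distort partner B and the electronic interaction energy of -22.7 kcal/mol between them add up to the barrier of 6.2 kcal/mol in electronic energy above the separated molecules at B3LYP-D3(BJ)/def2-SVP in the gas phase. Between the two partners, the electronic distortion energy of partner B at B3LYP-D3(BJ)/def2-SVP in the gas phase, 6.7 kcal/mol, is smaller than that of partner A, 22.2 kcal/mol.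

What lies on the far side? The ring closure ends with a reaction energy in free energy (low modes after Grimme, 1 atm) between the separate, relaxed molecules of the two sides at ωB97M-V/def2-TZVP//B3LYP-D3(BJ)/def2-SVP in the gas phase that comes to -26.5 kcal/mol.

There remains the height of the barrier itself. Computed for the two molecules coming from apart, it is a barrier in free energy (low modes after Grimme, 1 atm) above the separated molecules at ωB97M-V/def2-TZVP//B3LYP-D3(BJ)/def2-SVP in the gas phase that comes to 24.5 kcal/mol. Regarding this height, the blind forecast of 20.0 kcal/mol for the barrier in free energy (low modes after Grimme, 1 atm) above the separated molecules at ωB97M-V/def2-TZVP//B3LYP-D3(BJ)/def2-SVP in the gas phase was 4.5 kcal/mol too low.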